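Student: how high is the barrier when these two molecules close a ring, and what does the transition state look like?

Tutor: Let me begin with what a forecaster thought who saw nothing but the drawn structures. The forecaster pictured a ring closure in which the cyclic diene and the nitroso compound join at both ends in the same step. The forecaster reasoned that a nitroso compound should react readily with a diene whose ring already keeps the two double bonds on the same side. It reasoned that the methoxy group would make the diene richer in electrons and so help the reaction. The forecaster thought that the same group, standing directly on a reacting carbon, would get in the way of the incoming nitrogen. It also reasoned that this placement would give only a middling electronic match, so the barrier was expected to be low but above that of the plain diene. On the geometry, the forecaster judged nitrogen to be the more electrophilic end of the nitroso group. The bond from nitrogen to carbon should therefore be the shorter of the two new contacts, and the bond from oxygen was expected to trail. Finally, the forecaster argued that the reaction should release much energy, so the transition state was expected to be early, with long forming bonds.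

Now let us go through the structures ourselves and bring in the calculation where each question comes up. To fix the names, partner A is `CO[C:3]1=[CH:7][CH:2]=[CH:8]C1`, which bears C2, C3, C7 and C8, and partner B is `C[N:6]=[O:1]`, which bears O1 and N6. The methoxy group stands on C3, and C8 is the other end of the diene, next to the ring's methylene group. In the drawn product C3-N6 forms and C8-O1 forms. C7-C2 rises to a double bond, while C3-C7 drops to a single bond, C2-C8 drops to a single bond and N6-O1 drops to a single bond. At the transition state the reacting atoms form a ring of six atoms, and the approach is exo.

Where do the two new contacts stand at the saddle point? On the nitrogen side, the optimised structure has C3-N6 at 1.84 Å at the transition state. For that distance, the forecast of 2.10 Å for C3-N6 came out 0.26 Å too long. The oxygen side comes next, where the same structure shows C8-O1 at 2.19 Å. The forecast of 2.30 Å for C8-O1 came out 0.11 Å too long, which counts as a hit.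

How high is the climb? A word on conventions is needed here: the level is M06-2X/def2-TZVP//B3LYP-D3(BJ)/def2-SVP in the gas phase and the energies are given in electronic energy, unless something else is named; a barrier is counted from the separated molecules. Counted that way, the calculation finds a 20.4 kcal/mol barrier in electronic energy above the separated molecules at M06-2X/def2-TZVP//B3LYP-D3(BJ)/def2-SVP in the gas phase. Set against this value, the blind forecast of 12.0 kcal/mol for the barrier in electronic energy above the separated molecules at M06-2X/def2-TZVP//B3LYP-D3(BJ)/def2-SVP in the gas phase came out 8.4 kcal/mol too low.

That leaves the position of the saddle point along the path, and lengths alone are a coarse measure of it. Bond orders serve here, and by bond order is meant the Wiberg bond order in the IAO basis, by charge the IAO charge, at B3LYP-D3(BJ)/def2-SVP. On the nitrogen side C3-N6 has covered 59% of the way to its product bond order at the transition state, and on the oxygen side C8-O1 has covered 37% of the way to its product bond order. For the pair, on average the two forming bonds stand at 48% of their change in bond order. As to where the saddle point lies, the blind forecast that the transition state would be early does not hold: this is a central transition state.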